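On the left of `C1N(C)CCC(C1)c1c([c:9]c(OC[CH:6]=[CH2:4])c(C(/C=C/c2ccc(cc2)F)=O)c1)OC>>c1(c(C2CCN(C)CC2)cc(C(/C=C/c2ccc(cc2)F)=O)c2[c:9]1[C@@H:6]([CH2:4])CO2)OC`, C9 is a carbon of the benzene ring with an open valence and no hydrogen. One neighbour of C9 bears the methoxy group. The other neighbour bears the allyloxy group, whose oxygen is joined to a methylene carbon, and that carbon is joined to C6. C6 is the inner alkene carbon, with one hydrogen, and C4 is the terminal methylene carbon. The enone chain and the piperidine ring are attached at other ring positions, and neither is bonded to a reacting atom.

The reaction is a five-membered ring closure by an aryl radical on an allyl group.

Which bonds have to change? C6-C9 forms, and the new ring holds the oxygen and the methylene carbon of the allyl group. C4-C6 becomes single, and in the product the open valence stands on C4.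

How far apart are C6 and C9 at the saddle point, and how much has the alkene bond stretched there? The new bond appears with a C6-C9 separation of 2.26 Å at the saddle point and with C6-C9 of length 1.52 Å at the path's product end. For the alkene bond, the three structures have C4-C6 measuring 1.32 Å at the reactant end of the path, C4-C6 measuring 1.35 Å in the transition structure and C4-C6 measuring 1.48 Å at the end of the path.

What does closing this ring cost in energy? For the energies, gas-phase electronic energy is meant, counted from the path's first minimum. The neural network potential OrbMol v2 provided both energies and geometries.

How high is the climb to the transition state? The calculation returns a barrier of 3.3 kcal/mol. The barrier comes from a single starting conformer.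

And where does the step finish on the energy scale? The step carries a -31.3 kcal/mol reaction energy, from the first minimum to the last. The potential stands in for ωB97M-V with def2-TZVPD.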